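Start with the two partners lying side by side, every bond still as drawn. One is `C#[N+][O-]`, a three-atom chain with labels `[CH:4]#[N+:2][O-:5]`: the carbon C4 carries one hydrogen, the nitrogen N2 in the middle carries the formal positive charge, and the oxygen O5 at the other end carries the negative one. The other is `COC(=O)C#Cc1ccccc1`, with labels `COC(=O)[C:6]#[C:8]c1ccccc1`: an alkyne whose carbon C6 bears the methyl ester group and whose carbon C8 bears the phenyl ring.

The product is `COC(=O)c1cnoc1-c1ccccc1`. Reading its labels, `COC(=O)[c:6]1[cH:4][n:2][o:5][c:8]1-c1ccccc1`, tells what has to happen. C4 is now joined to C6, and O5 is now joined to C8, so a ring closes that holds C6, C4, N2, O5 and C8. Two bonds form: C4-C6 is a new bond, and O5-C8 is a new bond as well. No bond is cut outright. The ester group still stands on C6 and the phenyl ring still stands on C8, now next to the ring oxygen. At the saddle point the reacting atoms form a ring of five atoms.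

That leaves the questions a drawing cannot answer. How high is the climb? Where on the path does the top lie? Do the two new bonds close at one pace, or one after the other? And does the path pause anywhere on the way?

Some conventions are needed to follow the journey. For the energies, the level is B3LYP-D3(BJ)/def2-SVP in the gas phase and the energies are given in electronic energy, unless something else is named; a barrier is counted from the complex of the two partners. For the bonds, the bond orders are of Wiberg's kind, in the IAO basis.

Now walk from the reactant end toward the product. The place to stop is the top of the hill, and the things to look at there are the two gaps, carbon to carbon and oxygen to carbon. According to the calculation, 19% into the stretch of the path in which the bonds change, the electronic energy at B3LYP-D3(BJ)/def2-SVP in the gas phase stands at 19.6 kcal/mol above the complex of the two partners; C4-C6 is 2.18 Å long (bond order 0.25), O5-C8 is 2.54 Å long (0.16). As for where the top lies, the transition state comes at 19% of the stretch of the path in which the bonds change, and judged by how far the bond changes have come, the transition state is early.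

The height of the hill is what decides whether the reaction is worth trying. The computed path shows a barrier in electronic energy above the complex of the two partners at B3LYP-D3(BJ)/def2-SVP in the gas phase that comes to 19.6 kcal/mol. A second method applied to the same geometries gives a barrier in electronic energy above the complex of the two partners at ωB97M-V/def2-TZVP//B3LYP-D3(BJ)/def2-SVP in the gas phase that comes to 20.9 kcal/mol.

Past the top, the thing to watch is again the pair of new contacts, this time on the product side of the hill, where the ring is taking its final form. The energy relative to the starting complex is worth noting there too. In the calculation, 76% into the stretch of the path in which the bonds change, the electronic energy at B3LYP-D3(BJ)/def2-SVP in the gas phase stands at 26.3 kcal/mol below the complex of the two partners; C4-C6 is 1.48 Å long (bond order 1.09), O5-C8 is 1.87 Å long (0.78).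

Is there a resting place between those two stops, some intermediate with only one bond made? On that matter, the path has a single stage.

What remains is the question of sequence for the two ring-closing bonds, and the computed bond orders all along the route settle it: along the path C4-C6 changes before O5-C8.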